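I start with what is drawn. The oxazol-2-yl member is `C/[N+:5]([CH2-:6])=[CH:9]/C.c1coc(C[C:2]#[CH:7])n1>>C[N:5]1[CH2:6][CH:7]=[C:2](Cc2ncco2)[C@H:9]1C`. The methoxymethyl member is `C/[N+:5]([CH2-:6])=[CH:9]/C.COCC[C:2]#[CH:7]>>COCC[C:2]1=[CH:7][CH2:6][N:5](C)[C@@H:9]1C`. Both use the same partner, `[CH2-:6]/[N+:5](C)=[CH:9]\C`. It has a methylene end at C6, a methyl group on N5 and a methyl group on C9. Each alkyne has a bare hydrogen on C7 and a methylene group on C2. That methylene group is where the two members part. In one it bears an oxazole ring, joined through the ring carbon that sits between the ring nitrogen and the ring oxygen. In the other it bears a methoxymethyl group, which puts the ether oxygen two saturated carbons from C2. So the change sits one atom away from C2, and C7 carries no part of it.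

Now the bonds. C9-C2 forms. C6-C7 forms. C9-N5 drops to a single bond, and C2-C7 drops from a triple to a double bond. The new ring holds five atoms: N5, C6, C7, C2 and C9.

What did the structures alone suggest? The forecaster reasoned that the oxazole ring would pull on the alkyne more strongly through its one methylene than the remote ether oxygen would. That pull should slightly lower the acceptor orbital of the alkyne and help the encounter with an electron-rich partner. The flat ring should also offer a larger dispersive contact than a flexible ether chain. The forecaster expected the oxazol-2-yl member to have the lower barrier, and it guessed the size of the gap.

I need energies now. Energies are given in electronic energy at ωB97M-V/def2-TZVP//B3LYP-D3(BJ)/def2-SVP in the gas phase and a barrier is counted from the separated molecules, unless something else is named. On the ordering of the pair, the blind forecast that the oxazol-2-yl member would have the lower barrier holds: the barrier in electronic energy above the separated molecules at ωB97M-V/def2-TZVP//B3LYP-D3(BJ)/def2-SVP in the gas phase for the oxazol-2-yl member, -1.0 kcal/mol, is lower than that for the methoxymethyl member, 2.2 kcal/mol. As for the width of the gap, the blind forecast of 1.2 kcal/mol for the gap by which the oxazol-2-yl member would lie below the other, both barriers taken in electronic energy above the separated molecules at ωB97M-V/def2-TZVP//B3LYP-D3(BJ)/def2-SVP in the gas phase, came out 2.0 kcal/mol too small, which counts as a hit. I write down the effect of the swap as a single statement: the barrier in electronic energy above the separated molecules at ωB97M-V/def2-TZVP//B3LYP-D3(BJ)/def2-SVP in the gas phase of the oxazol-2-yl member lies 3.2 kcal/mol below that of the methoxymethyl member.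

Next I go to the saddle points. By bond order is meant the Wiberg bond order in the IAO basis, at B3LYP-D3(BJ)/def2-SVP. C2 is the reacting atom nearest the swap, and its partner in the new bond is C9. I set C9-C2 beside C6-C7 in each member, starting with the oxazol-2-yl one. At the transition state of the oxazol-2-yl member, C6-C7 and C9-C2 are about equally far along. Now the methoxymethyl member: C6-C7 and C9-C2 are about equally far along at the transition state of the methoxymethyl member.

Where on the path do these saddle points stand? The transition state is early in both members. I compare the progress of the bonds across the pair. The two members are about the same in the mean share of their change in bond order that the two forming bonds have made, the share of its change in bond order that C9-C2 has made, the share of its change in bond order that C6-C7 has made and the synchronicity, all at the transition state.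

Then I go to the end of the step, with the five-membered ring closed. The reaction energy in electronic energy between the separate, relaxed molecules of the two sides at ωB97M-V/def2-TZVP//B3LYP-D3(BJ)/def2-SVP in the gas phase for the oxazol-2-yl member, -88.0 kcal/mol, is lower than that for the methoxymethyl member, -85.1 kcal/mol.

One comparison of the two barriers remains. The barrier in electronic energy above the separated molecules at B3LYP-D3(BJ)/def2-SVP in the gas phase for the methoxymethyl member, -0.4 kcal/mol, is higher than that for the oxazol-2-yl member, -4.3 kcal/mol.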